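Notes to self on this fork. Both paths start from the same two molecules, the azide `N#Cc1cccc(N=[N+]=[N-])c1` and the alkyne `C#CCC(F)F`, and both end in a five-membered ring. With labels, the azide is `N#Cc1cccc([N:8]=[N+:3]=[N-:5])c1`: N8 carries the aryl ring, N3 is the middle atom and N5 is the terminal nitrogen. The alkyne is `FC(F)C[C:1]#[CH:6]`: C1 carries the difluoroethyl chain and C6 is the terminal carbon with its hydrogen. On either path, two bonds form, each joining an end nitrogen of the azide to an alkyne carbon. The cyano group and the two fluorines stay out of it: as drawn, no bond to them forms or breaks.

The fork lies in which nitrogen meets which carbon. One branch pairs the substituted carbon with the terminal nitrogen, drawn as `N#Cc1cccc([N:8]=[N+:3]=[N-:5])c1.FC(F)C[C:1]#[CH:6]>>N#Cc1cccc(-[n:8]2[n:3][n:5][c:1](CC(F)F)[cH:6]2)c1`. Here N8-C6 forms and N5-C1 forms, and the product is `N#Cc1cccc(-n2cc(CC(F)F)nn2)c1`. The other branch pairs the substituted carbon with the substituted nitrogen, drawn as `N#Cc1cccc([N:8]=[N+:3]=[N-:5])c1.FC(F)C[C:1]#[CH:6]>>N#Cc1cccc(-[n:8]2[n:3][n:5][cH:6][c:1]2CC(F)F)c1`. Here N8-C1 forms and N5-C6 forms, and the product is `N#Cc1cccc(-n2nncc2CC(F)F)c1`, with the chain on the ring carbon next to the nitrogen that holds the aryl ring.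

Open questions for each branch: how long are the two new bonds at the transition state, and how far has each come? How high is each barrier, and do the two differ? What do the two products come to in energy?

A note on the measure: by bond order is meant the Wiberg bond order in the IAO basis, at B3LYP-D3(BJ)/def2-SVP. On both branches the computed bond order of N3-N5 and of C1-C6 goes down from one end of the path to the other.

Start with the branch where N8 meets C6. The optimised structure has 2.21 Å for N8-C6 and 2.15 Å for N5-C1 at the transition state of the substituted carbon at terminal nitrogen path. N8-C6 has covered 22% of the way to its product bond order, and N5-C1 has covered 23% of the way to its product bond order.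

Now the branch where N8 meets C1. Its saddle point shows 2.27 Å for N8-C1 and 2.08 Å for N5-C6 at the transition state of the substituted carbon at substituted nitrogen path. N8-C1 has covered 20% of the way to its product bond order, and N5-C6 has covered 26% of the way to its product bond order.

With both structures in hand, the energies come next. Energies are given in electronic energy at ωB97M-V/def2-TZVP//B3LYP-D3(BJ)/def2-SVP in the gas phase and a barrier is counted from the separated molecules, unless something else is named. Setting the two branches side by side, the barrier in electronic energy above the separated molecules at ωB97M-V/def2-TZVP//B3LYP-D3(BJ)/def2-SVP in the gas phase on the substituted carbon at substituted nitrogen path, 20.1 kcal/mol, and that on the substituted carbon at terminal nitrogen path, 20.0 kcal/mol, are about the same. Put as a gap, the barrier in electronic energy above the separated molecules at ωB97M-V/def2-TZVP//B3LYP-D3(BJ)/def2-SVP in the gas phase of the substituted carbon at terminal nitrogen path and that of the substituted carbon at substituted nitrogen path lie 0.1 kcal/mol apart, which counts as about the same.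

Can one branch be named from these two barriers? The substituted carbon at terminal nitrogen path and the substituted carbon at substituted nitrogen path lie too close to name a winner.

Where, then, do the two transition states differ? Back to the new bonds, one branch at a time, and to which of the two is the shorter in each structure. N5-C1 at the transition state of the substituted carbon at terminal nitrogen path, 2.15 Å, is shorter than N8-C6, 2.21 Å, and at the transition state of the substituted carbon at terminal nitrogen path, N5-C1 and N8-C6 are about equally far along. Over on the other branch, N5-C6 at the transition state of the substituted carbon at substituted nitrogen path, 2.08 Å, is shorter than N8-C1, 2.27 Å.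

Where on the way do the saddle points stand? The transition state is early in both paths.

Now the products. The two rings carry the same groups, and the drawings differ in where the chain stands relative to the aryl ring. The reaction energy in electronic energy between the separate, relaxed molecules of the two sides at ωB97M-V/def2-TZVP//B3LYP-D3(BJ)/def2-SVP in the gas phase on the substituted carbon at substituted nitrogen path, -70.3 kcal/mol, is higher than that on the substituted carbon at terminal nitrogen path, -72.7 kcal/mol.

One last pair of barriers belongs in these notes. The barrier in electronic energy above the separated molecules at B3LYP-D3(BJ)/def2-SVP in the gas phase on the substituted carbon at substituted nitrogen path, 13.4 kcal/mol, and that on the substituted carbon at terminal nitrogen path, 13.8 kcal/mol, are about the same.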